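`C[CH2:2][C:9](=O)[O:3][C:4](=O)O`

The reactant carries a methyl group on the methylene carbon C2, and C2 is joined to the carbonyl carbon C9. C9 is linked through the bridging oxygen O3 to C4, and C4 bears a carbonyl oxygen and a hydroxyl group. The reaction as drawn is `C[CH2:2][C:9](=O)[O:3][C:4](=O)O>>C[CH2:2][C:4](=O)O.O=[C:9]=[O:3]`. Read from the two sides, C2-C4 forms, C2-C9 breaks, C4-O3 breaks, and C9-O3 rises to a double bond. C9 leaves with O3 and its own carbonyl oxygen as carbon dioxide, while C2 ends up bonded to C4. The reacting atoms C2, C9, O3 and C4 form a ring of four atoms at the transition state.

The forecaster pictured C2 migrating from C9 to C4. It reasoned that a thermal shift of a saturated carbon through four centres should be intrinsically costly. The forecaster argued that C2 would have to keep partial bonding to two centres at once, with poor orbital overlap. The methyl group on C2 should offer little stabilization, and the forecaster judged the barrier accordingly. The forecaster thought C4-O3 the weakest link in the reactant, and it expected that bond to break ahead of C2-C9. Letting go of the acyl group was thought to be the expensive motion, so C2-C9 should lag and complete beyond the saddle point. The forecaster concluded that this asymmetry would give a path in two stages, with a central transition state.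

For the energies that follow, barriers are counted from the minimum at the reactant end of the path; unless something else is named they are given in electronic energy, in the gas phase, at B3LYP-D3(BJ)/def2-SVP. For the bonds under discussion, bond orders are Wiberg bond orders in the IAO basis. The atoms to watch on the way up are C2, C4 and O3: at 26% of the stretch of the path in which the bonds change the electronic energy at B3LYP-D3(BJ)/def2-SVP in the gas phase is 64.0 kcal/mol above the minimum at the reactant end of the path, with C2-C4 at 2.13 Å (bond order 0.13), C2-C9 at 1.79 Å (0.74), C4-O3 at 1.61 Å (0.67).

Where does the transition state lie? The transition state lies at 49% of the stretch of the path in which the bonds change. The blind forecast that the transition state would be central holds: the three forming and breaking bonds have made 53% of their change in bond order at the transition state, on average: by that measure (under 40% early, over 60% late) it is central; where it lies on the way, in per cent of the stretch, is another measure. The climb to this transition state comes out as a barrier of 84.0 kcal/mol in electronic energy above the minimum at the reactant end of the path at ωB97M-V/def2-TZVP//B3LYP-D3(BJ)/def2-SVP in the gas phase. The path itself gives a barrier of 82.4 kcal/mol in electronic energy above the minimum at the reactant end of the path at B3LYP-D3(BJ)/def2-SVP in the gas phase. The blind forecast of 60.0 kcal/mol for the barrier in electronic energy above the minimum at the reactant end of the path at B3LYP-D3(BJ)/def2-SVP in the gas phase was 22.4 kcal/mol too low.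

Do the bonds change together or one after the other? C4-O3 reaches half of its change at 43% of the stretch of the path in which the bonds change; C2-C9 reaches half of its change at 44% of that stretch; C2-C4 reaches half of its change at 53% of that stretch. C4-O3 and C2-C9 are about equally far along at the transition state. As for the sequence of C4-O3 and C2-C9, the blind forecast that C4-O3 would change before C2-C9 along the path stays open: the calculation does not settle it. The forecast that the path would run in two stages does not hold: the path runs in one stage.

Beyond the saddle point the bonds to look at are C2-C9 and C4-O3: at 95% of the stretch of the path in which the bonds change the electronic energy at B3LYP-D3(BJ)/def2-SVP in the gas phase is 29.1 kcal/mol above the minimum at the reactant end of the path, with C2-C4 at 1.64 Å (bond order 0.90), C2-C9 at 2.37 Å (0.03), C4-O3 at 2.08 Å (0.07). The point at 95% of that stretch is not the path's end: its energy stands 43.9 kcal/mol above the minimum at the product end of the path. Overall the calculation finds a reaction energy of -14.8 kcal/mol in electronic energy between the minima at the two ends of the path at B3LYP-D3(BJ)/def2-SVP in the gas phase.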